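Start with what sits on the reacting atoms. In `COC[N:9]=[N+:8]=[N-:1].FC(F)(F)C[C:3]#[CH:4]>>COC[n:9]1[n:8][n:1][c:3](CC(F)(F)F)[cH:4]1` the azide nitrogen N9 carries a methoxymethyl group, joined through a methylene carbon with an oxygen one atom further out. In the second member, `[N-:1]=[N+:8]=[N:9]c1cccc(Cl)c1`, the same N9 carries a 3-chlorophenyl group, bonded directly through a ring carbon, with the chlorine meta to that carbon. The alkyne `[CH:4]#[C:3]CC(F)(F)F` is common to both: C4 is its terminal carbon, and C3 bears the trifluoroethyl group. Two bonds form in each member, N9-C4 and N1-C3. The one change therefore stands on an atom that gains a bond.

The forecaster reasoned that conjugation with the ring would bring the frontier orbitals of the azide closer together. It thought the meta chlorine would sharpen this a little. Bending at N9 should cost the ring some conjugation, but the forecaster judged that the stronger orbital interaction would outweigh that cost. The methoxymethyl group should offer no conjugation, and its oxygen would pull only weakly through the bonds. The forecaster concluded that the 3-chlorophenyl member would have the lower barrier, and it guessed a figure for the gap.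

The setting, unless another is named: electronic energy, ωB97M-V/def2-TZVP//B3LYP-D3(BJ)/def2-SVP, the gas phase, with a barrier measured from the separated molecules. On the ranking of the two members, the blind forecast that the 3-chlorophenyl member would have the lower barrier does not hold: the barrier in electronic energy above the separated molecules at ωB97M-V/def2-TZVP//B3LYP-D3(BJ)/def2-SVP in the gas phase for the methoxymethyl member, 18.2 kcal/mol, is lower than that for the 3-chlorophenyl member, 19.4 kcal/mol. In the calculation, the barrier in electronic energy above the separated molecules at ωB97M-V/def2-TZVP//B3LYP-D3(BJ)/def2-SVP in the gas phase of the 3-chlorophenyl member lies 1.2 kcal/mol above that of the methoxymethyl member. The blind forecast of 1.5 kcal/mol for the gap by which the 3-chlorophenyl member would lie below the other, both barriers taken in electronic energy above the separated molecules at ωB97M-V/def2-TZVP//B3LYP-D3(BJ)/def2-SVP in the gas phase, came out 2.7 kcal/mol too large.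

Now the transition states themselves. The bond orders are of Wiberg's kind, in the IAO basis, at B3LYP-D3(BJ)/def2-SVP. The varied group stands on N9. The bonds to ask about are N9-C4 and then its partner N1-C3. N9-C4 and N1-C3 are about equally far along at the transition state of the methoxymethyl member. Turning to the 3-chlorophenyl azide, at the transition state of the 3-chlorophenyl member, N1-C3 and N9-C4 are about equally far along. Set side by side, the two members are about the same in the mean share of their change in bond order that the two forming bonds have made, the share of its change in bond order that N9-C4 has made, the share of its change in bond order that N1-C3 has made and the synchronicity, all at the transition state. As for the place of the saddle point on the path, the transition state is early in both members.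

The step ends at the triazoles `COCn1cc(CC(F)(F)F)nn1` and `FC(F)(F)Cc1cn(-c2cccc(Cl)c2)nn1`, and for these two products the reaction energy in electronic energy between the separate, relaxed molecules of the two sides at ωB97M-V/def2-TZVP//B3LYP-D3(BJ)/def2-SVP in the gas phase for the methoxymethyl member, -76.6 kcal/mol, is lower than that for the 3-chlorophenyl member, -73.3 kcal/mol. One further look at the barriers comes from the method used for the geometries: the barrier in electronic energy above the separated molecules at B3LYP-D3(BJ)/def2-SVP in the gas phase for the methoxymethyl member, 12.7 kcal/mol, and that for the 3-chlorophenyl member, 13.6 kcal/mol, are about the same.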